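Three bonds have to be made or broken in `O=[C:7]([N:6]=[N+:9]=[N-:8])[C:5]1(c2ccccc2)CC1>>[N:8]#[N:9].O=[C:7]=[N:6][C:5]1(c2ccccc2)CC1`: C5-N6 forms, C5-C7 breaks and N6-N9 breaks. The step drawn here, read from left to right, is a Curtius rearrangement. The reactant `[N-:8]=[N+:9]=[N:6][C:7](=O)[C:5]1(c2ccccc2)CC1` is an acyl azide built on a cyclopropane ring. C7 is its carbonyl carbon, and it carries three neighbours: the oxygen, N6 and C5. From N6 the azide chain runs through N9 to N8. As drawn, N9 bears a formal positive charge, N8 bears a formal negative charge and N6 bears none. C5 is a ring carbon of the three-membered ring. Its four bonds go to the two ring methylene carbons, a phenyl group and C7, and it has no hydrogen. None of the three nitrogens has a hydrogen either, and neither does C7. Nothing else joins the reaction: one molecule goes in, and every atom of it is found again in the two products. Two of the labelled bonds change order without breaking. C7-N6 rises to a double bond, and N9-N8 rises to a triple bond. N9 and N8 leave as dinitrogen, `N#N`. The other product is the isocyanate `O=[C:7]=[N:6][C:5]1(c2ccccc2)CC1`, in which C7 bears two double bonds, one to oxygen and one to N6, and N6 now bears C5, with the phenyl group and the intact three-membered ring on that carbon. Neither product carries a formal charge.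
Gas phase, electronic energies, barriers from the reactant at its lowest located minimum; the geometries come from B3LYP-D3(BJ)/def2-SVP. From M06-2X/def2-TZVP to ωB97M-V/def2-TZVP this step's barrier goes from 34.4 kcal/mol to 30.6 kcal/mol: by -3.8 kcal/mol. Over 203 steps of the class, computed alike, that change has a median of -3.8 kcal/mol; its middle eight tenths run from -4.3 kcal/mol to -3.4 kcal/mol: this step lies inside that span. A next step of this class computed alike: its barrier at M06-2X/def2-TZVP plus the class's median, give or take 0.5 kcal/mol, is what to expect at ωB97M-V/def2-TZVP: it held in eight of ten or more of these steps. For this step too the sum came within the allowance: 30.6 kcal/mol, 0.0 kcal/mol from its barrier at ωB97M-V/def2-TZVP.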